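A: Take the drawn step: `c1[n:3]cc2[nH]nc(c2c1NC1CCCCC1)C.C[CH2:4][Br:9]>>c1(C)n[nH]c2c[n+:3]([CH2:4]C)cc(NC3CCCCC3)c21.[Br-:9]`. N3 sits in the ring that carries the cyclohexylamino group, and both of its neighbours are ring carbons bearing only hydrogen. That amino group stands on a ring carbon bonded to one of those neighbours. C4 is a methylene that carries a methyl group and Br9.

B: Which bonds have to change?

A: N3-C4 forms and C4-Br9 breaks. The reactants carry no formal charge; on the right, N3 bears a formal positive charge and Br9 is bromide. The change drawn is an SN2 attack on an alkyl halide by the ring nitrogen of a pyridine-type ring.

B: What would one expect from these structures alone?

A: The forecaster reasoned that N3 should use its lone pair to attack C4 from behind. It reasoned that the separating cation and anion would be held together only by their own attraction. The amino group and the fused ring should make N3 a stronger nucleophile. The methyl group on C4 would add to the barrier. The forecaster expected a stretched carbon-bromine bond at the transition state and a new nitrogen-carbon bond that should be clearly advanced.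

B: What stands behind the values we need?

A: The neural network potential OrbMol v2 provided the structures and energies. Gas-phase electronic energy is meant, measured from the two partners' complex, except where stated.

B: And the geometry at the transition state?

A: The reactant side has C4-Br9 at 1.96 Å at the start of the path. The saddle point shows lengths of 1.96 Å for N3-C4 and 2.52 Å for C4-Br9 at the transition state, with N3-C4-Br9 at 164° at the saddle. The product side has N3-C4 of length 1.49 Å at the end of the path. On the forming bond, the blind forecast of 2.05 Å for N3-C4 in the transition state came out 0.09 Å too long. The guess of 2.52 Å for C4-Br9 was right to the printed digit.

B: What are the bond orders at that point?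

A: The charges and the Wiberg bond orders come from GFN2-xTB. The computation finds a bond order of 0.37 for N3-C4 in the transition state and a bond order of 0.51 for C4-Br9.

B: Which partner gives electrons?

A: The substrate has given up charge at the transition state, and the bromoethane has taken up charge at the saddle point.

B: How high is the step?

A: The climb comes out as a barrier of 31.9 kcal/mol. The blind forecast of 25.0 kcal/mol for the barrier was 6.9 kcal/mol too low. The barrier rests on a single initial conformer. The potential was built to copy ωB97M-V/def2-TZVPD.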